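The reactant `CC(=O)[C:6]1=[C:5](F)[C:2](=[O:8])[C:7](=[O:9])[O:3]1` is a five-membered ring. C7 carries the carbonyl oxygen O9 and is bonded to the ring oxygen O3 and to C2. C2 is a second carbonyl carbon, with O8 on it, and its other neighbour is C5, which bears the fluorine. C6 bears the acetyl group, is bonded to O3 and is double-bonded to C5. The step as drawn: `CC(=O)[C:6]1=[C:5](F)[C:2](=[O:8])[C:7](=[O:9])[O:3]1>>CC(=O)[C:6]([C:5](F)=[C:2]=[O:8])=[O:3].[C-:7]#[O+:9]`. The step drawn here, read from left to right, is a loss of carbon monoxide from a furan-2,3-dione to an alpha-oxoketene. Two bonds break, O3-C7 and C7-C2, and C7 leaves with O9. In the drawn product C2-C5 rises to a double bond, C5-C6 drops to a single bond, O3-C6 rises to a double bond and C7-O9 rises to a triple bond.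

How high is the saddle point between these two ends? Is that one number or several? What changes from one quoted barrier to the next: the kind of energy, the starting point of the count, or both? Note to self: keep these questions apart.

Unless something else is named, an energy here is an electronic energy at ωB97M-V/def2-TZVP on geometries from B3LYP-D3(BJ)/def2-SVP in the gas phase and a barrier is counted from the reactant at its lowest located minimum. This step has a barrier of 31.7 kcal/mol above the reactant at its lowest located minimum, in electronic energy at ωB97M-V/def2-TZVP//B3LYP-D3(BJ)/def2-SVP in the gas phase. Everything below starts from this bare number.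

Now the kinds of energy, one rung at a time. The first rung carries a barrier of 28.5 kcal/mol above the reactant at its lowest located minimum, in electronic energy with zero-point energy at ωB97M-V/def2-TZVP//B3LYP-D3(BJ)/def2-SVP in the gas phase. The next rung brings a barrier of 29.4 kcal/mol above the reactant at its lowest located minimum, in enthalpy at ωB97M-V/def2-TZVP//B3LYP-D3(BJ)/def2-SVP in the gas phase. Then comes a barrier of 26.9 kcal/mol above the reactant at its lowest located minimum, in free energy (harmonic, 1 atm) at ωB97M-V/def2-TZVP//B3LYP-D3(BJ)/def2-SVP in the gas phase. Low modes are the next thing to handle. The treatment after Grimme gives each vibration an entropy between that of a harmonic oscillator and that of a free rotor, closer to the rotor the softer the vibration, and keeps zero-point energy and enthalpy harmonic. With that treatment the saddle point has a barrier of 27.5 kcal/mol above the reactant at its lowest located minimum, in free energy (low modes after Grimme, 1 atm) at ωB97M-V/def2-TZVP//B3LYP-D3(BJ)/def2-SVP in the gas phase. The standard state is the last rung. On the harmonic side the step has a barrier of 26.9 kcal/mol above the reactant at its lowest located minimum, in free energy (harmonic, 1 M) at ωB97M-V/def2-TZVP//B3LYP-D3(BJ)/def2-SVP in the gas phase. On the low-mode side it has a barrier of 27.5 kcal/mol above the reactant at its lowest located minimum, in free energy (low modes after Grimme, 1 M) at ωB97M-V/def2-TZVP//B3LYP-D3(BJ)/def2-SVP in the gas phase.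

Where does the count start? Up to here the zero was the reactant at its lowest located minimum. The minimum at the reactant end of the path is a starting point of its own, and from it the step has a barrier of 31.7 kcal/mol above the minimum at the reactant end of the path, in electronic energy at ωB97M-V/def2-TZVP//B3LYP-D3(BJ)/def2-SVP in the gas phase.

Now the far end of the path.

The step has a reaction energy that comes to 19.8 kcal/mol between the minima at the two ends of the path, in electronic energy at ωB97M-V/def2-TZVP//B3LYP-D3(BJ)/def2-SVP in the gas phase.

The step shows a reaction energy that comes to 26.2 kcal/mol between the minima at the two ends of the path, in electronic energy at B3LYP-D3(BJ)/def2-SVP in the gas phase.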